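How high is the barrier for the motion marked in this molecule? A sound answer starts from the drawing. `N#Cc1ccc(CN2CCC(NC(=O)c3cc[c:3]([C:9](=O)[N:1]4[CH2:4][CH2:5][CH:2]([C@@H:8](F)c5ccc(F)cc5)[CH2:7][CH2:6]4)cn3)CC2)cc1` The moving part is the ring traced by C6-C7-C2-C5-C4-N1. Its nitrogen N1 is bonded to carbonyl carbon C9, and C9 to C3 of a pyridine ring. Across the ring from N1, C2 carries C8, which bears a fluorine atom and a fluorophenyl ring. Beyond the pyridine ring, a further amide leads to another piperidine ring, whose nitrogen carries a cyanobenzyl group. No bond forms or breaks: this is a piperidine ring moving out of its chair. C8 on C2 is equatorial in the starting chair. The source of energies and geometries is the neural network potential OrbMol v2.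

The forecaster began at N1, reasoning that conjugation with carbonyl C9 held this nitrogen nearly planar and left that end of the ring already somewhat flattened. That soft corner, the forecaster thought, made leaving the chair cheaper than in a plain cyclohexane, with fewer eclipsing interactions building up around it. Twisting the amide was judged far costlier than the ring motion, and the forecaster therefore kept it near planar throughout. The top of the climb was pictured as a half-chair-like structure, with the eclipsing concentrated around C2, C5 and C7, where the branched carbon sits. The fluorobenzyl group on C2 was thought to add little strain, as it could rotate out of the way and, in the twist-boat, avoid any flagpole contact with the carbonyl group at the far end. The end form was expected to keep some torsional strain, though less than a carbocycle, thanks to the planar nitrogen. The distant nitrile-bearing portion was treated as a spectator, and dipole effects between the carbon-fluorine bond and the amide were thought to change little.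

The ring starts as a chair and finishes as a boat-like form. The potential aims to copy ωB97M-V in def2-TZVPD. In the chair the angle sum at N1 is about 355°, at the transition state 355°, in the boat-like form about 355°. The tilt about C9-N1, counted from flat, measures about 0° in the transition state. The answer to the opening question follows. Numbers mean gas-phase electronic energy, measured from the first minimum. The climb reaches a saddle point 7.1 kcal/mol above the start. The barrier is that of one initial conformer. On the barrier the forecaster offered 9.8 kcal/mol, which is 2.7 kcal/mol too high. The step ends 1.6 kcal/mol above its start. The calculation also gives a return barrier of 5.5 kcal/mol. The guess for the end minus the start, 4.8 kcal/mol, was 3.2 kcal/mol too high. This is the first leg of a ring inversion; the way on to the other chair was not computed.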